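`C[N+:1](=[CH2:6])[N-:8]C(=O)C(F)(F)F.COC(=O)[CH:4]=[CH2:9]>>COC(=O)[C@H:4]1[CH2:6][N:1](C)[N:8](C(=O)C(F)(F)F)[CH2:9]1`

`C[N+:1](=[CH2:6])[N-:8]C(=O)C(F)(F)F.CCC[CH:4]=[CH2:9]>>CCC[C@@H:4]1[CH2:6][N:1](C)[N:8](C(=O)C(F)(F)F)[CH2:9]1`

The two reactions shown share their class: either one, taken from left to right as drawn, is a 1,3-dipolar cycloaddition of an azomethine imine to an alkene.

The single change between the two reactions is the group on C4: a methoxycarbonyl group in the methoxycarbonyl member, a propyl group in the propyl member. In each member the left-hand side holds two separate molecules. One is the azomethine imine, in which N1 carries a methyl group, a formal positive charge and a double bond to the methylene carbon C6, while N8 carries a formal negative charge and a trifluoroacetyl group. The other is a terminal alkene, with its double bond between C4 and the methylene carbon C9. The right-hand side of each member is one molecule with a saturated five-membered ring. Its ring atoms, in sequence, are C4, C6, N1, N8 and C9. For both reactions, the right-hand side has two new bonds, C6-C4 and N8-C9. C6-N1 drops to a single bond, and C4-C9 drops to a single bond. The formal charges on N1 and N8 are gone. The varied group stands directly on an atom whose bonds change: on the left-hand side C4 is an alkene carbon, and on the right-hand side it is a ring carbon bonded to C6 and C9.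

A difference of 1.0 kcal/mol or less is too close to call; above that, the lower reaction energy is the more negative or less positive one; reactants and products keep their gas-phase structures, and the solvent model is applied to these in a single-point calculation; only the medium changes; the reaction energies stay electronic and at B3LYP-D3(BJ)/def2-SVP; right-hand side less left-hand side, taken between the separate, relaxed molecules of the two sides: that is either member's reaction energy. The reaction energies in the gas phase are -45.2 kcal/mol (the methoxycarbonyl member) and -45.8 kcal/mol (the propyl member): a difference of 0.6 kcal/mol, too close to call. For the reaction energy in a conductor-like polarizable continuum model of acetonitrile the calculation returns -40.4 kcal/mol for the methoxycarbonyl member and -41.8 kcal/mol for the propyl member, so that the propyl member lies 1.4 kcal/mol lower. The propyl member's reaction energy less the methoxycarbonyl member's equals the energy of an exchange on paper, in which the propyl member's reaction runs forwards and the methoxycarbonyl member's backwards. On going from the gas phase to the conductor-like model of acetonitrile the reaction energy of the methoxycarbonyl member shifts by +4.8 kcal/mol, the one of the propyl member by +4.0 kcal/mol: the difference goes from -0.6 kcal/mol to -1.4 kcal/mol, a change of 0.8 kcal/mol. For this class the count runs over 288 pairs, which draw on 303 reactions: this change of medium shifts a reaction energy by 5.5 kcal/mol and the difference within a pair by 0.8 kcal/mol, median sizes; in eight pairs out of ten the difference changes by at most 1.6 kcal/mol; ranking is possible in the gas phase for 200 pairs: in the conductor-like model of acetonitrile the ranking comes out the same in 165, opposite in 3, too close to call in 32; this pair is one of the pairs counted for the class. Looking ahead to the next pair of this class, estimate the difference in the conductor-like model of acetonitrile by the one in the gas phase; eight times out of ten the two lie within 1.6 kcal/mol; of the 200 ranked pairs the ranking survives in 165; one reaction energy alone shifts by 5.5 kcal/mol in the median, at least double the 0.8 kcal/mol of a difference; whether the continuum model is right in itself, these counts do not say. For this pair the rule is off by 0.8 kcal/mol, a miss within the 1.6 kcal/mol that covers eight pairs in ten; the call is too close in the gas phase; in the conductor-like model of acetonitrile the lower reaction energy belongs to the propyl member.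

How often such an estimate holds was counted on some computed cases of the class; for further cases it may hold less often.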